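Start with the groups that you can read off at the reacting atoms of `Clc1ccccc1C[C:3]#[CH:6].C[S:4][OH:9]>>C[S@:4]([C:3](Cc1ccccc1Cl)=[CH2:6])=[O:9]`. As drawn, from left to right, this step is a syn addition of a sulfenic acid to an alkyne over five centres, giving the vinyl sulfoxide. What sits on the alkyne `[CH:6]#[C:3]Cc1ccccc1Cl`? C6 is the terminal carbon and bears one hydrogen. C3, at the other end of the triple bond, bears a methylene group, and that group links it to a benzene ring with a chlorine on the ring carbon next to the point of attachment. And what about the sulfenic acid `C[S:4][OH:9]`? You find a methyl group on its sulfur, S4, which is also bonded to O9, and O9 carries the hydrogen H9. Which bonds change? The O9-H9 bond breaks, and the C6-H9 bond forms at the terminal carbon. The C3-S4 bond forms at the other alkyne carbon, and C6-C3 becomes a double bond. What is new in the product `[CH2:6]=[C:3](Cc1ccccc1Cl)[S@@:4](C)=[O:9]`? C3 now bears the sulfur, C6 bears two hydrogens, and S4 has a double bond to O9 as drawn. Electronic energies in the gas phase, barriers from the separated molecules; both levels on geometries from B3LYP-D3(BJ)/def2-SVP. At B3LYP-D3(BJ)/def2-SVP this step's barrier is 4.2 kcal/mol, at B3LYP-D3(BJ)/def2-TZVP 6.6 kcal/mol: a move by +2.4 kcal/mol. The class's own record, 338 steps computed alike: a median move of +1.7 kcal/mol, eight of ten from +1.2 kcal/mol to +2.8 kcal/mol: this step lies inside that span. For a next step computed alike expect the barrier at B3LYP-D3(BJ)/def2-TZVP within 1.1 kcal/mol of its barrier at B3LYP-D3(BJ)/def2-SVP plus the class's median: in eight of ten cases or more a counted step stayed within the allowance. Before anything is added, this step's two barriers stand 2.4 kcal/mol apart; counting the median in, the sum is 5.9 kcal/mol, the distance 0.7 kcal/mol: within the allowance. This step belongs to the 338 steps counted.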